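Take the drawing and read it with me, starting from the groups at the reacting atoms: `CO[C:6]([O:3][CH2:2][C:5](c1ccc(F)cc1)=[CH2:4])=[S:9]>>CO[C:6](=[O:3])[S:9][CH2:4][C:5](c1ccc(F)cc1)=[CH2:2]`. What sits on C6? A methoxy group. And on C5? A para-fluorophenyl group. As drawn, from left to right, this step is a [3,3] rearrangement of an O-allylic thiono compound to the S-allylic thiolo compound, drawn as one step.

What is the molecule on the left? It is the thiono compound: C6 holds S9 by a double bond and reaches C2 through O3, and C5 holds C4, a terminal methylene, by a double bond. What is the molecule on the right? It is an isomer, the thiolo compound: C6 holds O3 by a double bond and reaches C4 through S9, and C2 is now the terminal methylene, double-bonded to C5. Which atoms take part? Six of them, in a chain on the left: S9, C6, O3, C2, C5, C4. Which bond is new? S9-C4 forms, joining the two ends of that chain. Which bond is gone? O3-C2 breaks, in the middle of the chain. Along the chain, as drawn, C6-O3 rises to a double bond, S9-C6 drops to a single bond, C2-C5 rises to a double bond, and C5-C4 drops to a single bond. Where does the sulfur end up? On C4, at the other end of the allyl unit from C2, the carbon that held oxygen on the left. And O3? On the right it is the carbonyl oxygen.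

Geometries, harmonic frequencies and energies are all computed at B3LYP-D3(BJ)/def2-SVP in the gas phase; both reaction energies are taken between the reactant and the product, each at its lowest located minimum, the reactant side's energy being taken off the product side's; in this class one molecule becomes another. This step's reaction energy is -14.5 kcal/mol in electronic energy and -15.4 kcal/mol with zero-point energy: a correction of -0.9 kcal/mol. Every vibration keeps some energy even at absolute zero, its zero-point energy; the number of molecules stays the same, so no free motion is traded for vibration: the correction comes from vibrations that have grown stiffer or softer. Class aside, over 14,077 computed steps in which one molecule becomes another, none larger than 26 non-hydrogen atoms, 0.0 kcal/mol is the median correction, and from -0.9 kcal/mol to +1.8 kcal/mol lie four in five; where no class is known, nothing is added to the electronic reaction energy; keep a margin of 1.8 kcal/mol. Narrowed to this class (344 counted steps) the median correction is -0.8 kcal/mol and four in five fall between -1.0 kcal/mol and -0.7 kcal/mol; the step told here stands inside that range. With the class known, take 0.8 kcal/mol off a further step's electronic reaction energy to get the one with zero-point energy, with a margin of 0.2 kcal/mol, that range's farthest reach from its median; the margins told here describe the correction's spread, not the reaction energy's accuracy. Worked on this step, the rule by the count of molecules keeps -14.5 kcal/mol; computed: -15.4 kcal/mol; 0.9 kcal/mol apart, inside the count's margin of 1.8 kcal/mol. The class's rule yields -14.5 kcal/mol less 0.8 kcal/mol, that is -15.3 kcal/mol, and leaves 0.1 kcal/mol to the computed -15.4 kcal/mol: inside the class's margin of 0.2 kcal/mol; of the two the class's rule lands nearer.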